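As drawn, the reacting atoms sit in a dioxazolone ring attached to a pyridine ring that bears an ethoxy group: `CCOc1cc[c:7](-[c:6]2[n:3][o:4][c:1](=O)[o:8]2)cn1>>CCOc1cc[c:7]([N:3]=[C:6]=[O:8])cn1.O=[C:1]=[O:4]`. The step drawn here, read from left to right, is a loss of carbon dioxide from a dioxazolone to an isocyanate (the Lossen type).

The reactant `CCOc1cc[c:7](-[c:6]2[n:3][o:4][c:1](=O)[o:8]2)cn1` has its two rings joined by one carbon-carbon bond. The dioxazolone ring has five members, two carbons, two oxygens and one nitrogen, and the pyridine ring has six members, one of them nitrogen. C6 carries a double bond to N3 and a single bond to O8, and its third partner is the pyridine carbon C7. N3 is singly bonded to O4, and O4 and O8 are each singly bonded to C1. C1 also bears a carbonyl oxygen outside the ring. C7 lies three ring bonds from the carbon that bears the ethoxy group, and its two ring neighbours each bear one hydrogen. On the product side stand two molecules, the isocyanate `CCOc1cc[c:7]([N:3]=[C:6]=[O:8])cn1` and carbon dioxide `O=[C:1]=[O:4]`. C7-N3 is the one new bond, and C7-C6, N3-O4 and C1-O8 are gone. C7 passes from C6 to N3, whose partners in the isocyanate are C7 and C6. C6-O8 rises to a double bond, which gives C6 two double bonds, to N3 and to O8. O4-C1 rises to a double bond as well, and C1, with O4 and its carbonyl oxygen, leaves as carbon dioxide.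

All energies are electronic energies in the gas phase; by reaction energy is meant the difference between the separate, relaxed molecules of the two sides; the geometries come from B3LYP-D3(BJ)/def2-SVP and stay the same at both levels. For this step the calculation gives a reaction energy of -37.8 kcal/mol at M06-2X/def2-TZVP and of -36.1 kcal/mol at ωB97M-V/def2-TZVP, a shift of +1.7 kcal/mol. Over 256 counted steps of this class, shifts run from +1.4 kcal/mol to +1.9 kcal/mol in eight cases of ten, with a median of +1.6 kcal/mol; this step is among those counted and lies inside that span. On a further step of the class, add 1.6 kcal/mol to the value at M06-2X/def2-TZVP, and the result estimates its reaction energy at ωB97M-V/def2-TZVP, allowing 0.3 kcal/mol, that span's farthest reach from its median; it is the shift's spread that the margin measures: how near either level comes to the true value is another matter. Applied to this step, the rule turns -37.8 kcal/mol into -36.2 kcal/mol (plus 1.6 kcal/mol), where ωB97M-V/def2-TZVP gives -36.1 kcal/mol, 0.1 kcal/mol away, inside the margin.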